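The methyl member is drawn as `C[C:3]#[N+:2][O-:8].C1C[C:6](=[O:4])C1>>C[C:3]1=[N:2][O:8][C:6]2(CCC2)[O:4]1`, and the chloro member as `Cl[C:3]#[N+:2][O-:8].C1C[C:6](=[O:4])C1>>Cl[C:3]1=[N:2][O:8][C:6]2(CCC2)[O:4]1`. One class holds both reactions shown: taken from left to right as drawn, either one is a 1,3-dipolar cycloaddition of a nitrile oxide to a carbonyl group.

Both members share one ketone, cyclobutanone, `C1C[C:6](=[O:4])C1`, whose carbonyl group joins C6 and O4. Beside it on the left-hand side stands `C[C:3]#[N+:2][O-:8]` in the methyl member and `Cl[C:3]#[N+:2][O-:8]` in the chloro member, each a chain of C3, N2 and O8 with a positive charge on N2 and a negative charge on O8. The right-hand side is a single molecule: `C[C:3]1=[N:2][O:8][C:6]2(CCC2)[O:4]1` for the methyl member, `Cl[C:3]1=[N:2][O:8][C:6]2(CCC2)[O:4]1` for the chloro member. It has two bonds absent on the left, C3-O4 and O8-C6, which close a five-membered ring of C3, N2, O8, C6 and O4. C3-N2, drawn triple on the left, is double on the right; O4-C6, drawn double on the left, is single on the right. Both formal charges are gone, and no link between two atoms is lost. The one group changed is the substituent on C3, methyl in the methyl member and chlorine in the chloro member. On each side it sits directly on C3, an atom whose bonds change.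

Two reaction energies within 1.0 kcal/mol of each other are too close to call; otherwise the more negative one is named as the lower; the four reaction energies are electronic energies, computed for the gas phase; right-hand side less left-hand side, taken between the separate, relaxed molecules of the two sides: that is either member's reaction energy; at neither level is a structure relaxed again: reactants and products stand as optimised at B3LYP-D3(BJ)/def2-SVP. At B3LYP-D3(BJ)/def2-SVP the methyl member shows a reaction energy of -32.4 kcal/mol, the chloro member one of -38.6 kcal/mol; the difference comes to 6.2 kcal/mol, and the lower value belongs to the chloro member. Taken at ωB97M-V/def2-TZVP, the reaction energy is -39.4 kcal/mol in the methyl member's case and -46.7 kcal/mol in the chloro member's; the two differ by 7.3 kcal/mol, with the chloro member the lower. The difference, the chloro member's reaction energy less the methyl member's, is what a formal exchange would cost or give: the chloro member's reaction forwards together with the methyl member's backwards. On going from B3LYP-D3(BJ)/def2-SVP to ωB97M-V/def2-TZVP the reaction energy of the methyl member shifts by -7.0 kcal/mol, the one of the chloro member by -8.1 kcal/mol; the difference was -6.2 kcal/mol and becomes -7.3 kcal/mol: a change of 1.1 kcal/mol. For this class the count runs over 42 pairs, which draw on 42 reactions: signs aside, the median is 7.8 kcal/mol for a reaction energy's shift and 1.2 kcal/mol for a difference's change, and 1.5 kcal/mol bounds the change in eight pairs out of ten; a lower member is named at B3LYP-D3(BJ)/def2-SVP in 40 pairs; at ωB97M-V/def2-TZVP that member stays lower in 39, gives way in none, and the call is too close in 1; the pairs counted for the class include this pair. Looking ahead to the next pair of this class, take the difference as it stands at B3LYP-D3(BJ)/def2-SVP and use that value at ωB97M-V/def2-TZVP: eight pairs out of ten stay within 1.5 kcal/mol; of the 40 ranked pairs the ranking survives in 39; a difference changes by 1.2 kcal/mol in the median, a reaction energy on its own shifts by 7.8 kcal/mol: at least twice as much; agreement between the two settings is counted; the accuracy of either level is a separate matter. Carried over unchanged, this pair's difference would be off by 1.1 kcal/mol, within the 1.5 kcal/mol allowed; the ranking is the same both times: the chloro member lies lower at B3LYP-D3(BJ)/def2-SVP and at ωB97M-V/def2-TZVP.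

How often such an estimate holds was counted on some computed cases of the class; for further cases it may hold less often.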